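The forecaster saw the two drawn molecules and the bonds that change, along with the level and the medium. It saw no number of the calculation: no energy, no length, no charge.

The reaction as drawn is `C/[N:1]=[CH:2]\C.N#[C:5][NH:7]N>>C[N:1]([C:5]#N)[CH:2](C)[NH:7]N`. Here partner A is `C/[CH:2]=[N:1]\C`, which bears N1 and C2, and partner B is `N#[C:5][NH:7]N`, which bears C5 and N7. In partner A, N1 carries a methyl group and is double-bonded to C2, which carries a methyl group and one hydrogen. In partner B, C5 is the carbon of the cyano group. It sits on N7, which carries one hydrogen and an amino group. In the product the cyano group stands on N1, and N7 with its amino group stands on C2. So C2-N7 forms, N1-C5 forms, N7-C5 breaks, and C2-N1 drops to a single bond. At the transition state the reacting atoms N1, C2, N7 and C5 form a ring of four atoms.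

From the structures the forecaster pictured a four-centre exchange across the carbon-nitrogen double bond. It reasoned that such an exchange would be orbitally awkward. It thought that a linear cyano carbon would bridge two nitrogens poorly. Both points should push the barrier up. It reasoned that the energy of the step should end close to balanced, with one set of carbon-nitrogen bonds traded for another. It expected the new link from N7 to C2 to stay fairly long at the transition state, because it thought attack on the imine carbon would trail. It expected N1-C5 to be somewhat shorter. It reasoned that a balanced step and a four-membered geometry should put the transition state roughly midway between reactant and product.

Now to the calculation. The optimised saddle point has a single imaginary frequency of 363i cm-1, and the path has a single stage.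

Start with the link to the imine carbon. The computed geometry has C2-N7 measuring 2.00 Å at the transition state, and the path ends with C2-N7 measuring 1.44 Å at the product end of the path. The blind forecast of 2.00 Å for C2-N7 at the transition state came out exactly right, which counts as a hit.

The cyano carbon's new link comes next, with N1-C5 measuring 1.57 Å and N1-C5 measuring 1.33 Å at the product end of the path. The blind forecast of 1.90 Å for N1-C5 at the transition state came out 0.33 Å too long.

The third bond in play is the one that breaks. The path opens with N7-C5 measuring 1.34 Å at the reactant end of the path and reaches N7-C5 measuring 1.53 Å at the transition state.

What moves at the saddle point? C2-N7 makes up 73% of the stretching of the three forming and breaking bonds in the imaginary mode, and N1-C5 makes up 19% of the stretching of the three forming and breaking bonds in the imaginary mode, while N7-C5 makes up 8% of the stretching of the three forming and breaking bonds in the imaginary mode.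

Two further measures come in now: by bond order is meant the Wiberg bond order in the IAO basis, by charge the IAO charge, at B3LYP-D3(BJ)/def2-SVP. The saddle point carries a bond order of 0.46 for C2-N7 at the transition state, a bond order of 0.73 for N1-C5 and a bond order of 0.79 for N7-C5. The double bond as drawn in partner A comes with a bond order of 1.28 for C2-N1. Bond by bond, C2-N7 has covered 44% of the way to its product bond order, N1-C5 has covered 61% of the way to its product bond order and N7-C5 has covered 35% of the way to its product bond order.

Now the look of the transition state as a whole. The three forming and breaking bonds have made 47% of their change in bond order on average, and the blind forecast that the transition state would be central holds: the transition state is central.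

Charge moves between the molecules as well. In the calculation partner A has given up 0.17 e of charge at the transition state, and partner B has taken up 0.17 e of charge at the transition state. The carbon of the double bond in partner A shows 0.04 e on C2 at the reactant end of the path and 0.11 e on C2 at the transition state. The cyano carbon of partner B shows 0.19 e on C5 at the reactant end of the path and 0.16 e on C5 at the transition state. As for the orbitals of the separate molecules, the gap from the HOMO of partner A to the LUMO of partner B at B3LYP-D3(BJ)/def2-SVP, 6.7 eV, is smaller than the gap from the HOMO of partner B to the LUMO of partner A at B3LYP-D3(BJ)/def2-SVP, 7.4 eV.

That leaves the cost of the step. Barriers are counted from the separated molecules; unless something else is named they are given in electronic energy, in the gas phase, at M06-2X/def2-TZVP//B3LYP-D3(BJ)/def2-SVP. Reshaping each molecule for the saddle point has its price, and the electronic distortion energy of partner A at B3LYP-D3(BJ)/def2-SVP in the gas phase, 13.7 kcal/mol, is smaller than that of partner B, 39.3 kcal/mol. Between the reshaped molecules the calculation has an electronic interaction energy of -12.1 kcal/mol between the two distorted partners at the transition state at B3LYP-D3(BJ)/def2-SVP in the gas phase. The 13.7 kcal/mol of electronic energy to distort partner A, the 39.3 kcal/mol of electronic energy to distort partner B and the electronic interaction energy of -12.1 kcal/mol between them add up to the barrier of 40.9 kcal/mol in electronic energy above the separated molecules at B3LYP-D3(BJ)/def2-SVP in the gas phase. The final figure for the climb is a 47.8 kcal/mol barrier in electronic energy above the separated molecules at M06-2X/def2-TZVP//B3LYP-D3(BJ)/def2-SVP in the gas phase. The blind forecast of 40.0 kcal/mol for the barrier in electronic energy above the separated molecules at M06-2X/def2-TZVP//B3LYP-D3(BJ)/def2-SVP in the gas phase came out 7.8 kcal/mol too low.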